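Exam task: follow the step `Br[C:5]#[N+:6][O-:2].C[C:7](c1ncco1)=[S:4]>>C[C@:7]1(c2ncco2)[O:2][N:6]=[C:5](Br)[S:4]1` along its path from the reactant end to the product end, and say where the transition state lies and in what order the new bonds change.

The reacting atoms form a ring of five atoms at the transition state: C5, N6, O2, C7 and S4, in that order around the ring. Three of them come from `[O-:2][N+:6]#[C:5]Br`, where C5 carries the bromine and is triply bonded to N6, and N6 in turn carries O2. N6 bears the formal positive charge and O2 the formal negative one. The other two come from `C[C:7](=[S:4])c1ncco1`, where C7 carries a methyl group and an oxazole ring and is double-bonded to S4. Two bonds form, C5-S4 and O2-C7. In `C[C@:7]1(c2ncco2)[O:2][N:6]=[C:5](Br)[S:4]1` C5-N6 is drawn as a double bond, S4-C7 is drawn as a single bond, and C7 carries O2, S4, the methyl group and the oxazole ring. C5 keeps the bromine, and both formal charges are gone. The ring drawn in the product holds the same five atoms.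

The step drawn here, read from left to right, is a 1,3-dipolar cycloaddition of a nitrile oxide to a thiocarbonyl group.

Barriers are counted from the complex of the two partners; unless something else is named they are given in electronic energy, in the gas phase, at B3LYP-D3(BJ)/def2-SVP. By bond order is meant the Wiberg bond order in the IAO basis.

The pairs to watch are C5 with S4 and O2 with C7. 3% into the stretch of the path in which the bonds change, the electronic energy at B3LYP-D3(BJ)/def2-SVP in the gas phase stands at 3.9 kcal/mol above the complex of the two partners; C5-S4 is 2.75 Å long (bond order 0.07), O2-C7 is 2.75 Å long (0.05).

Where does the transition state lie? The transition state comes at 25% of the stretch of the path in which the bonds change. The climb to that saddle point comes out as a 6.1 kcal/mol barrier in electronic energy above the complex of the two partners at B3LYP-D3(BJ)/def2-SVP in the gas phase. Beside it stands a 9.0 kcal/mol barrier in electronic energy above the complex of the two partners at ωB97M-V/def2-TZVP//B3LYP-D3(BJ)/def2-SVP in the gas phase.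

How far have the two forming bonds come there? The two forming bonds have made 20% of their change in bond order at the transition state, on average: by that measure (under 40% early, over 60% late) it is early; where it lies on the way, in per cent of the stretch, is another measure.

Do C5-S4 and O2-C7 change together or one after the other? Along the path C5-S4 changes before O2-C7. Along the path the bonds change in one stage.

Where on the stretch does each of these two bonds reach the midpoint of its change? C5-S4 reaches half of its change at 41% of the stretch of the path in which the bonds change, and O2-C7 reaches half of its change at 66% of that stretch.

The same pairs, C5 with S4 and O2 with C7, come into view once more. 98% into the stretch of the path in which the bonds change, the electronic energy at B3LYP-D3(BJ)/def2-SVP in the gas phase stands at 26.9 kcal/mol below the complex of the two partners; C5-S4 is 1.81 Å long (bond order 1.00), O2-C7 is 1.55 Å long (0.83).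

At 98% of that stretch the path is not yet at its end: the energy there lies 5.0 kcal/mol above the minimum at the product end of the path. The calculation gives a -31.9 kcal/mol reaction energy in electronic energy between the minima at the two ends of the path at B3LYP-D3(BJ)/def2-SVP in the gas phase. B3LYP-D3(BJ)/def2-SVP puts this step's reaction energy too high: on the same geometries ωB97M-V/def2-TZVP gives -43.9 kcal/mol.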